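We begin with what stays the same on both sides of the step: every bond, every ring and every substituent keeps its place, and start and end share one drawing. Here is the molecule we have on the board: `COc1c[cH:2][c:1](-[n:3]2[c:6](-[c:4]3nc(N(C(C)=O)C(C)=O)s[cH:11]3)nn[c:10]2[SH:9])[c:5]([O:8]C)c1`.

The origin of energies and coordinates is a neural network potential, OrbMol v2. Before we use it, we trace the skeleton with a finger. A triazole ring carries a benzene ring on its nitrogen N3 and a thiazole ring on its carbon C6. The thiazole ring in turn holds, at its far end, a nitrogen with two acetyl groups, and the benzene ring holds a second methoxy group opposite C1. No bond forms or breaks: this is a turn around the bond linking two aromatic rings, through the flat form. The axis for us is N3-C1, and we now mark the atoms that flank it at both ends. Of the four atoms beside the axis, C10 bears a sulfur substituent, C6 bears an aryl ring, C5 bears a methoxy group and C2 bears a hydrogen.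

The drawing leaves several things open, and we write them on the board. How far do the two ring planes swing as the step runs? Which atoms come to face each other as the rings pass through one plane, and how near do they get? Does the turn travel alone, or does a neighbouring bond join in? What does the passage cost, and where does the end form sit against the start?

The potential approximates ωB97M-V/def2-TZVPD. We take the shape first. The angle between the two ring planes is about 65° in the form it leaves, 6° at the saddle and about 60° in the form it reaches. In the flat form C10 lines up with C2, and C6 with C5. The dihedral angle C10-N3-C1-C5 is -179° in the transition structure.

We walk along the rim of the passing rings, one edge after the other. On the edge where C10 faces C2, the closest contact at the saddle point is S9···H2 at 2.19 Å. At the saddle point, where C6 meets C5, C4···O8 is down to 2.51 Å. The angle C10-N3-C1 goes from 127° in the form it leaves to 125° in the transition structure and to 128° in the form it reaches. A turn about C6-C4 comes with the motion.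

Now we turn to the energies. The scale is gas-phase electronic energy, from the starting minimum. We find a barrier of 23.2 kcal/mol. The barrier rests on a single starting conformer. The second minimum sits 3.6 kcal/mol above the first. Our last number on the board is a return barrier of 19.6 kcal/mol. A second flat form, C10 beside C5, was left out.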